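Could you walk me through this step, atom by atom: `C[C:4]#[N+:6][O-:3].C/[N:1]=[CH:9]/CC(F)F>>C[C:4]1=[N:6][O:3][C@H:9](CC(F)F)[N:1]1C`?

Gladly. Begin with the ring of five atoms in which the bonds change: C4, N6, O3, C9 and N1. As drawn, from left to right, this step is a 1,3-dipolar cycloaddition of a nitrile oxide to an imine. In the nitrile oxide `C[C:4]#[N+:6][O-:3]`, C4 carries a methyl group and is drawn with a triple bond to N6, which bears a positive formal charge. N6 is bonded to O3, which bears a negative formal charge. In the imine `C/[N:1]=[CH:9]/CC(F)F`, N1 carries a methyl group and is drawn with a double bond to C9. C9 carries one hydrogen and a two-carbon chain that ends in two fluorine atoms.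

C4, N6 and O3 form a chain of three atoms, and N1 and C9 add the other two atoms of the ring. C4 and O3 are the two ends of that chain, and each of them gains a new partner: C4 takes N1 and O3 takes C9. Two bonds form, C4-N1 and O3-C9, and these two close the ring. In the drawn product `C[C:4]1=[N:6][O:3][C@H:9](CC(F)F)[N:1]1C`, C4-N6 is a double bond and N1-C9 is a single bond, and the formal charges on N6 and O3 are gone. N6-O3 is drawn single on both sides. The methyl groups stay on C4 and N1, and the chain stays on C9.

Two conventions come in before any number. Bond orders are Wiberg bond orders in the IAO basis and charges are IAO charges. Barriers are counted from the complex of the two partners; unless something else is named they are given in electronic energy, in the gas phase, at B3LYP-D3(BJ)/def2-SVP.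

Now take the two pairs of atoms that end up bonded, C4 with N1 and O3 with C9. In the calculation, at 2% of the stretch of the path in which the bonds change the electronic energy at B3LYP-D3(BJ)/def2-SVP in the gas phase is 9.2 kcal/mol above the complex of the two partners, with C4-N1 at 2.37 Å (bond order 0.08), O3-C9 at 2.63 Å (0.05).

Where does the transition state lie? The transition state comes at 21% of the stretch of the path in which the bonds change. Judged by how far the bond changes have come at the transition state, 24% on average (under 40% early, over 60% late), the transition state is early; the per cent of the stretch says where it lies on the way, which is another measure.

How high does it stand? The calculation gives a 14.5 kcal/mol barrier in electronic energy above the complex of the two partners at B3LYP-D3(BJ)/def2-SVP in the gas phase, set beside a 16.2 kcal/mol barrier in electronic energy above the complex of the two partners at ωB97M-V/def2-TZVP//B3LYP-D3(BJ)/def2-SVP in the gas phase.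

Do C4-N1 and O3-C9 change together or one after the other? Along the path O3-C9 lags behind C4-N1. C4-N1 reaches half of its change at 31% of the stretch of the path in which the bonds change, and O3-C9 reaches half of its change at 58% of that stretch. The path runs in two stages through a single transition state, with no minimum between them.

Return to O3 and C9, and to C4 and N1. Along the computed path, at 75% of the stretch of the path in which the bonds change the electronic energy at B3LYP-D3(BJ)/def2-SVP in the gas phase is 18.2 kcal/mol below the complex of the two partners, with C4-N1 at 1.45 Å (bond order 0.98), O3-C9 at 1.70 Å (0.74). The point at 75% of that stretch is not the path's end: its energy stands 14.5 kcal/mol above the minimum at the product end of the path. The step as a whole comes to a reaction energy of -32.7 kcal/mol in electronic energy between the minima at the two ends of the path at B3LYP-D3(BJ)/def2-SVP in the gas phase.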